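`CC[C:7](=[O:3])/[C:2](c1ccoc1)=[C:1](/C)[O:5][C:6](C)=O>>CC/[C:7]([O:3][C:6](C)=O)=[C:2](\c1ccoc1)[C:1](C)=[O:5]`

`CC[C:7](=[O:3])/[C:2](OC(F)(F)F)=[C:1](/C)[O:5][C:6](C)=O>>CC/[C:7]([O:3][C:6](C)=O)=[C:2](\OC(F)(F)F)[C:1](C)=[O:5]`

Each of the two reactions drawn here, read from left to right, is a 1,5-shift of an acyl group between the two oxygens of an enol ester of a 1,3-dicarbonyl compound.

The single change between the two structures is the group on C2: the 3-furyl member carries a 3-furyl group there, and the trifluoromethoxy member carries a trifluoromethoxy group. The 3-furyl group is a five-membered ring with one oxygen in it, and a ring carbon makes its bond to the chain. The trifluoromethoxy group makes that bond through its oxygen, which carries a carbon with three fluorines. The rest of the two drawings is the same. Each reactant has a chain of three carbons, C7, C2 and C1. C7 carries an ethyl group and the ketone oxygen O3. C1 carries a methyl group and O5, and it is joined to C2 by a double bond. O5 holds an acetyl group through its carbonyl carbon, C6. Each reactant is therefore an enol acetate that also holds an ethyl ketone. In both reactions the acetyl group changes oxygens: O3-C6 forms and O5-C6 breaks. In the chain, C7-C2 and C1-O5 each rise to a double bond, while O3-C7 and C2-C1 each drop to a single bond. The changed group stands on C2, the middle carbon of the chain, next to C1 and C7. O3 and O5 each stand one atom away from C2. In each product the acetyl group sits on O3, so the enol acetate lies at the ethyl end of the chain, and C1 with O5 is a methyl ketone.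

Which barrier is the lower is said only for gaps over 1.0 kcal/mol; each structure is the one optimised at B3LYP-D3(BJ)/def2-SVP, whatever the level of its energy; either member's barrier starts from the reactant at its lowest located minimum; the kind of energy and the medium stay the same throughout: electronic energy, in the gas phase.

The 3-furyl member comes to a barrier of 16.0 kcal/mol at M06-2X/def2-TZVP, the trifluoromethoxy member to one of 17.3 kcal/mol, a gap of 1.3 kcal/mol with the 3-furyl member as the lower.

At ωB97M-V/def2-TZVP the calculation gives 13.7 kcal/mol for the 3-furyl member and 14.9 kcal/mol for the trifluoromethoxy member: the 3-furyl member has the lower one, by 1.2 kcal/mol.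

Between M06-2X/def2-TZVP and ωB97M-V/def2-TZVP the two barriers move by -2.3 kcal/mol (the 3-furyl member) and -2.4 kcal/mol (the trifluoromethoxy member); the trifluoromethoxy member's barrier less the 3-furyl member's makes a gap of +1.3 kcal/mol before the change and of +1.2 kcal/mol after, a move of 0.1 kcal/mol.

Taking the counted pairs of the class together, 311 pairs of 235 reactions, 2.3 kcal/mol is the median size of a barrier's move and 0.2 kcal/mol that of a gap's; eight of ten gaps move by 0.4 kcal/mol or less; among the 170 pairs with a called gap at M06-2X/def2-TZVP the order is the same at ωB97M-V/def2-TZVP for 158, the other way round for none and too close to call for 12; this pair is one of those counted.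

As for a further pair of this class, the gap at ωB97M-V/def2-TZVP is estimated as the gap at M06-2X/def2-TZVP, plus or minus 0.4 kcal/mol in eight cases of ten; the barriers themselves move at least twice as far: 2.3 kcal/mol in the median against 0.2 kcal/mol; how true either level is lies outside these numbers.

This pair's own move of the gap, 0.1 kcal/mol, lies within the 0.4 kcal/mol of eight in ten; the pair's order holds: the 3-furyl member has the lower barrier at M06-2X/def2-TZVP and at ωB97M-V/def2-TZVP.

How often such an estimate holds was counted on some computed cases of the class; for further cases it may hold less often.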